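Of the step `c12cc(OC)ccc2C(=O)O[C@@H:8]1c1occc1.C1(=O)c2c(cccc2)C([N:7]1[O:3])=O>>O1[C:8](c2cc(OC)ccc2C1=O)c1ccco1.c12c(cccc1)C([N:7]([OH:3])C2=O)=O`, the forecaster thought first that C8-H8 should be an unusually weak bond. The forecaster had the drawings, the changing bonds, the method and what was asked, and no number.

The reaction is a hydrogen atom transfer to the phthalimide N-oxyl radical.

In the substrate, C8 carries H8, a furan ring, the fused benzene ring with its methoxy group, and the ring oxygen of the lactone. In the phthalimide oxyl, O3 stands on N7 and bears the unpaired electron. C8-H8 breaks and H8-O3 forms.

The radical left on C8 was expected to spread into both the furan ring and the fused arene. The lone pair of the ring oxygen should add further stabilisation, though the attached ester carbonyl should reduce its donation. The ring should hold the arene roughly coplanar with the radical centre, so little reorganisation would be needed. The forecaster judged the new H8-O3 bond to be comparatively strong. It reasoned that the oxyl radical would be electrophilic. Partial charge transfer toward the imide should then give polar stabilisation at the transition state, with the furan and the methoxyarene as electron-rich partners. The lactone acyl group should oppose this only modestly. All this should favour the step. The forecaster argued that this radical would still face a noticeable intrinsic barrier. The forecaster expected the transfer between the two heavy atoms to be close to symmetric. H8 should stand near the midpoint between C8 and O3, with its two bonds stretched to nearly equal lengths.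

In what comes next, numbers mean gas-phase electronic energy, measured from the partners' complex. Structures and energies were obtained with OrbMol v2, which is a neural network potential. The potential approximates ωB97M-V with def2-TZVPD. A small network trained on like steps at the potential's target DFT level corrected the electronic energies.

For the overall change, the computation finds a -6.1 kcal/mol reaction energy from one end of the path to the other, the products staying together as one complex. The height of the step comes out as a 24.7 kcal/mol barrier; the blind forecast of 10.0 kcal/mol for the barrier ended up 14.7 kcal/mol too low. Just one starting arrangement and conformer of the partners was followed.

The geometries come next. The bond between N7 and O3 appears as N7-O3 measuring 1.25 Å at the path's reactant end, N7-O3 measuring 1.32 Å at the transition state and N7-O3 measuring 1.36 Å at the end of the path. The carbon side of the transfer shows C8-H8 of length 1.09 Å at the start of the path. Beside that stands C8-H8 measuring 1.29 Å at the saddle point; the forecast of 1.26 Å for C8-H8 proved 0.03 Å too short. The oxygen side offers H8-O3 measuring 0.97 Å at the path's end. Set against it is H8-O3 measuring 1.26 Å in the transition state, and the forecast of 1.27 Å for H8-O3 turned out 0.01 Å too long. The electronic energies contain no zero-point energy, and a hydrogen moves in this step.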